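Four bonds are at stake in the reaction `CO[C@@H:5]1[C:8](=O)[CH:2]=[C:9]1OC(C)=O>>CO/[CH:5]=[C:9](\OC(C)=O)[CH:2]=[C:8]=O`: C8-C5, C8-C2, C9-C5 and C2-C9. All four lie among the carbons C5, C8, C2 and C9, which make up the four-membered ring of the reactant. Around that ring, C5 is joined to C8 and to C9, and C2 links C8 to C9. C8 carries the ketone oxygen. C9 carries the acetate group through its ester oxygen. C5 carries the methoxy group and a hydrogen, and it is the stereocentre of the reactant. C2 carries a hydrogen and is drawn with a double bond to C9.

Now read across the arrow. C8-C5 breaks, and the ring is gone: the product is an open chain running C5, C9, C2, C8. No new connection appears. C8-C2 and C9-C5 are single bonds in the reactant, and each rises to a double bond in the product. C2-C9 drops to a single bond. C8 ends as the carbon of a ketene, with double bonds to C2 and to its oxygen. C5, which held four single bonds, ends with a double bond to C9 and keeps its methoxy group and its hydrogen, so its stereocentre is gone. The acetate group stays on C9, and C2 keeps its hydrogen. No atom is gained or lost and no hydrogen changes place, so reactant and product are isomers. The change is a ring opening, and the question left is how high its barrier lies.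

No structure was relaxed in a solvent: each number there rests on single points at the gas-phase geometries and is set against the gas phase; energies are electronic, at B3LYP-D3(BJ)/def2-SVP, the barrier counted from the minimum at the reactant end of the path; 0.5 kcal/mol or less counts as about the same. In the calculation, the ring opening has a barrier of 20.3 kcal/mol in the gas phase. For acetonitrile, the conductor-like model raises the barrier by 1.7 kcal/mol; SMD raises it by 2.2 kcal/mol. For toluene, the conductor-like model raises the barrier by 0.9 kcal/mol; SMD raises it by 1.5 kcal/mol. In the conductor-like model the barrier comes out 0.8 kcal/mol higher in acetonitrile than in toluene. The charges are IAO charges. The labelled atoms are the four carbons C5, C8, C2 and C9 of the drawn reactant: C8-C5 breaks, C8-C2 and C9-C5 each rise to a double bond, and C2-C9 drops to a single bond. The labelled atoms bear about as much charge, whatever its sign, at the transition state as at the reactant end of the path. Of every 100 steps computed alike whose labelled atoms bear about as much charge, signs aside, at the transition state, acetonitrile in the conductor-like model lowers the barrier in 51, leaves it about the same in 33 and raises it in 16: this step is one of the 16 with the higher barrier; in SMD acetonitrile raises this step's barrier.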